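`O=[C:1]=[CH2:5].FC(F)(F)C=[C:8]=[O:6]`

Bonds C5-C8 and C1-O6 are the two to be made, and the drawing to read them from is `O=[C:1]=[CH2:5].FC(F)(F)C=[C:8]=[O:6]>>O=[C:1]1[CH2:5]/[C:8](=C\C(F)(F)F)[O:6]1`.

As drawn, from left to right, this step is a [2+2] cycloaddition of two ketenes to a 4-alkylidene beta-lactone (the diketene type).

Which molecules stand on each side? On the left stands `[CH2:5]=[C:1]=O`, a ketene whose methylene end, C5, is doubly bonded to the central carbon C1. Beside it stands `[O:6]=[C:8]=CC(F)(F)F`, a second ketene, whose central carbon C8 is doubly bonded to O6. On the right stands a single molecule, `O=C1C/C(=C\C(F)(F)F)O1`, which holds a four-membered ring.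

What is new on the product side? C5-C8 forms and joins the methylene end of one ketene to the central carbon of the other. C1-O6 forms and closes the ring.

What is gone? The drawing marks no bond as broken outright. C1-C5 drops to a single bond, and C8-O6 drops to a single bond.

What sits at the reacting atoms? C5 carries two hydrogens. C1 carries the carbonyl oxygen. O6 carries nothing beyond its two ring bonds. C8 carries a double bond to a carbon that bears one hydrogen and the trifluoromethyl group.

The two levels differ in how the energy is computed, not in the structures: the geometries are those of B3LYP-D3(BJ)/def2-SVP; the energies are electronic, in the gas phase; reaction energies are differences between the separate, relaxed molecules of the two sides. This step's reaction energy reads -27.6 kcal/mol at M06-2X/def2-TZVP and -28.4 kcal/mol at ωB97M-V/def2-TZVP; the shift is -0.8 kcal/mol. Among the 134 steps counted for this class, the shift has its median at -1.9 kcal/mol; -2.5 kcal/mol to -1.3 kcal/mol holds eight of ten; not among those counted, this step lies over that span. For a further step in this class, its reaction energy at M06-2X/def2-TZVP less 1.9 kcal/mol stands for the one at ωB97M-V/def2-TZVP; 0.6 kcal/mol is the margin, as far as that span reaches from the median; what the margin covers is the shift's spread among the counted steps, not the error of either level. This step by the rule: -27.6 kcal/mol less 1.9 kcal/mol comes to -29.5 kcal/mol, where ωB97M-V/def2-TZVP gives -28.4 kcal/mol; the two values lie 1.1 kcal/mol apart, outside the margin.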